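`Cc1ccc[n:2]c1.CC[C@H:6](C)[Cl:8]`

Let us start with what sits on the two reacting atoms. In the first molecule, N2 is the nitrogen of a six-membered ring. Its two ring neighbours carry only hydrogen, and a methyl group stands on the ring carbon beyond one of them. In the second molecule, C6 carries a hydrogen, a methyl group, an ethyl group and Cl8. The reaction as drawn is `Cc1ccc[n:2]c1.CC[C@H:6](C)[Cl:8]>>CC[C@@H:6](C)[n+:2]1cccc(C)c1.[Cl-:8]`.

The step drawn here, read from left to right, is a Menshutkin-type alkylation of an azine at nitrogen by an alkyl halide.

Two bonds change: N2-C6 forms and C6-Cl8 breaks. On the right of the arrow, N2 carries a formal positive charge and Cl8 stands alone as a chloride anion. How high is the saddle point between these two sides? And when we write one number for it on the board, what kind of energy is that number, and how far does it move when we change the kind?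

Before we quote anything, we need a convention: what follows is electronic energy at ωB97M-V/def2-TZVP on geometries from B3LYP-D3(BJ)/ma-def2-SVP (with p functions on hydrogen) in a conductor-like polarizable continuum model of acetonitrile wherever nothing else is named, with each barrier counted from the separated molecules; the geometries were optimised in that medium too. For the attack of N2 on C6, the calculation gives a barrier of 19.4 kcal/mol in electronic energy above the separated molecules at ωB97M-V/def2-TZVP//B3LYP-D3(BJ)/ma-def2-SVP (with p functions on hydrogen) in a conductor-like polarizable continuum model of acetonitrile.

Now we walk along the kinds of energy, one at a time, keeping the same saddle point in view. Zero-point energy is the opening entry, and going from electronic energy to electronic energy with zero-point energy at B3LYP-D3(BJ)/ma-def2-SVP (with p functions on hydrogen) in a conductor-like polarizable continuum model of acetonitrile moves the barrier, counted from the separated molecules, by 0.2 kcal/mol, which counts as about the same. Enthalpy comes next, and here we write down a barrier of 19.7 kcal/mol in enthalpy above the separated molecules at ωB97M-V/def2-TZVP//B3LYP-D3(BJ)/ma-def2-SVP (with p functions on hydrogen) in a conductor-like polarizable continuum model of acetonitrile. The harmonic free energy is the next line on the board: going from electronic energy to free energy (harmonic, 1 atm) at B3LYP-D3(BJ)/ma-def2-SVP (with p functions on hydrogen) in a conductor-like polarizable continuum model of acetonitrile raises the barrier, counted from the separated molecules, by 9.7 kcal/mol. With the low modes treated after Grimme, we write a barrier of 30.9 kcal/mol in free energy (low modes after Grimme, 1 atm) above the separated molecules at ωB97M-V/def2-TZVP//B3LYP-D3(BJ)/ma-def2-SVP (with p functions on hydrogen) in a conductor-like polarizable continuum model of acetonitrile.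

The standard state of the free energy of a dissolved species is the reference concentration, or gas pressure, to which its value is referred. Referred to a molar concentration, the harmonic treatment has a barrier of 27.2 kcal/mol in free energy (harmonic, 1 M) above the separated molecules at ωB97M-V/def2-TZVP//B3LYP-D3(BJ)/ma-def2-SVP (with p functions on hydrogen) in a conductor-like polarizable continuum model of acetonitrile. The same reference with the Grimme treatment has a barrier of 29.1 kcal/mol in free energy (low modes after Grimme, 1 M) above the separated molecules at ωB97M-V/def2-TZVP//B3LYP-D3(BJ)/ma-def2-SVP (with p functions on hydrogen) in a conductor-like polarizable continuum model of acetonitrile.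

Where does the step lead? We find a reaction energy in electronic energy between the minima at the two ends of the path at B3LYP-D3(BJ)/ma-def2-SVP (with p functions on hydrogen) in a conductor-like polarizable continuum model of acetonitrile that comes to -23.0 kcal/mol. We also find a reaction energy in electronic energy between the minima at the two ends of the path at ωB97M-V/def2-TZVP//B3LYP-D3(BJ)/ma-def2-SVP (with p functions on hydrogen) in a conductor-like polarizable continuum model of acetonitrile that comes to -15.9 kcal/mol.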